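The forecaster's first thought on seeing `C[C@@H:7]([CH2:9]N)[N:6]=[C:1]=O` and `C[C@@H]1C(=O)N1CN` side by side was that an aminomethyl group should wander from carbon to nitrogen while a small ring closes. I follow that thought before I look at any number.

What do the drawn structures demand? C7-C1 forms. C9-N6 forms. C7-C9 breaks. In the product C7, C1 and N6 make a three-membered ring, and C9 with its amino group hangs on N6. That much I can read off the labelled reaction, `C[C@H:7]([N:6]=[C:1]=O)[CH2:9]N>>C[C@@H:7]1[C:1](=O)[N:6]1[CH2:9]N`.

Now the reasoning toward the guesses. The forecaster reasoned that the isocyanate carbon would have to bend away from its linear arrangement to enter the ring. It reasoned that C7 would have nothing of its own to offer C1, and that the density for the new bond should come from the departing C9 fragment. The forecaster judged that a shift over several centres with neither a good leaving group nor a nucleophile should be costly. It thought the ring product would be less stable than the open isocyanate, so the barrier was expected to be very large. The forecaster inferred that the transition state should look like the product. It pictured C7-C1 as a bond that would be fairly advanced yet still longer than in the finished ring. C9 was expected to bridge C7 and N6, with a long partial bond to each.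

That is the expectation. I commit to it and move to the saddle point.

The reacting atoms form a ring of four atoms there, and the optimised structure has a single imaginary frequency of 528i cm-1. I start with the carbon-carbon bond that closes the ring. The geometry shows a C7-C1 distance of 1.50 Å at the transition state, beside a C7-C1 distance of 1.49 Å at the product end of the path. The blind forecast of 1.80 Å for C7-C1 at the transition state was 0.30 Å too long.

Next the migrating carbon and its new partner. I find a C9-N6 distance of 2.32 Å. On this contact, the forecast of 2.05 Å for C9-N6 was 0.27 Å too short. The bond that C9 leaves has a C7-C9 distance of 2.49 Å, against a C7-C9 distance of 1.55 Å at the reactant end of the path.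

How far have the bonds come? One convention is needed for that: charges are IAO charges and bond orders are Wiberg bond orders in the IAO basis, at B3LYP-D3(BJ)/def2-SVP. For the ring bond, C7-C1 has made 92% of its change in bond order at the transition state. For the breaking bond, C7-C9 has made 86% of its change in bond order. For the bond to nitrogen, C9-N6 has made 17% of its change in bond order. In the sequence, along the path C9-N6 lags behind C7-C1, and along the path C9-N6 lags behind C7-C9. Over all of them, the three forming and breaking bonds have made 65% of their change in bond order on average at the transition state. As to where the saddle point lies, the blind forecast that the transition state would be late holds: the transition state is late.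

Which motion carries the system over the top? Of the stretching of the three forming and breaking bonds in the imaginary mode, C7-C9 makes up 74%.

Now the energies. They need a convention too: the level is ωB97M-V/def2-TZVP//B3LYP-D3(BJ)/def2-SVP in the gas phase and the energies are given in electronic energy, unless something else is named; a barrier is counted from the minimum at the reactant end of the path. The two ends of the path are separated by a reaction energy of 34.6 kcal/mol in electronic energy between the minima at the two ends of the path at ωB97M-V/def2-TZVP//B3LYP-D3(BJ)/def2-SVP in the gas phase. For the climb, the calculation gives a barrier of 97.5 kcal/mol in electronic energy above the minimum at the reactant end of the path at M06-2X/def2-TZVP//B3LYP-D3(BJ)/def2-SVP in the gas phase. The reference method yields a barrier of 96.7 kcal/mol in electronic energy above the minimum at the reactant end of the path at ωB97M-V/def2-TZVP//B3LYP-D3(BJ)/def2-SVP in the gas phase. The blind forecast of 75.0 kcal/mol for the barrier in electronic energy above the minimum at the reactant end of the path at ωB97M-V/def2-TZVP//B3LYP-D3(BJ)/def2-SVP in the gas phase was 21.7 kcal/mol too low.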